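`CCS[C:9](=O)[O:5]/[CH:7]=[CH:1]\[CH:6]=[N:2]\C>>CCS[C:9](=O)[N:2](C)/[CH:6]=[CH:1]\[CH:7]=[O:5]`

`CCO[C:9](=O)[O:5]/[CH:7]=[CH:1]\[CH:6]=[N:2]\C>>CCO[C:9](=O)[N:2](C)/[CH:6]=[CH:1]\[CH:7]=[O:5]`

As drawn, from left to right, either reaction is a 1,5-shift of an acyl group from oxygen to nitrogen.

The ethylthio member and the ethoxy member share one backbone: a chain of five atoms, O5, C7, C1, C6 and N2, with O5 bonded to the carbonyl carbon C9 and N2 bearing a methyl group. In each reactant, a double bond joins C7 and C1, a single bond joins C1 and C6, and a double bond joins C6 and N2, which is an imine nitrogen. In both reactions, N2-C9 forms and O5-C9 breaks. In the same step, N2-C6 drops to a single bond, C6-C1 rises to a double bond, C1-C7 drops to a single bond and C7-O5 rises to a double bond. The one group changed between the members stands on C9: the ethylthio member has an ethyl group attached through sulfur, the ethoxy member an ethyl group attached through oxygen. C9 is itself a reacting atom, so the changed group sits directly on it, and its bond to C9 stays as drawn on both sides. The products are aldehydes with O5 as the carbonyl oxygen on C7, and N2 now bears three carbon substituents: the methyl group, C6 and C9. The ethylthio member ends as the sulfur analogue of a carbamate, the ethoxy member as a carbamate.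

Which barrier is the lower is said only for gaps over 1.0 kcal/mol; one set of geometries, from B3LYP-D3(BJ)/def2-SVP, serves both levels; the barriers are told in electronic energy, in the gas phase; either member's barrier starts from the reactant at its lowest located minimum.

At B3LYP-D3(BJ)/def2-SVP one finds a barrier of 14.7 kcal/mol for the ethylthio member and of 14.0 kcal/mol for the ethoxy member, a gap of 0.7 kcal/mol: too close to call.

The barriers at ωB97M-V/def2-TZVP are 18.3 kcal/mol for the ethylthio member and 16.3 kcal/mol for the ethoxy member: the two lie 2.0 kcal/mol apart, and the ethoxy member has the lower barrier.

Going from B3LYP-D3(BJ)/def2-SVP to ωB97M-V/def2-TZVP, the barrier of the ethylthio member moves by +3.6 kcal/mol, that of the ethoxy member by +2.3 kcal/mol; the gap between the two, counted as the ethoxy member's barrier less the ethylthio member's, changes from -0.7 kcal/mol to -2.0 kcal/mol, by 1.3 kcal/mol.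

Across 171 counted pairs of 150 reactions in this class, a single barrier moves by a median of 2.8 kcal/mol, the gap of a pair by a median of 0.5 kcal/mol, signs left aside; eight of ten gaps keep within 1.2 kcal/mol; 104 of the pairs have a gap that is called at B3LYP-D3(BJ)/def2-SVP: at ωB97M-V/def2-TZVP the order is kept in 94 of these, turned round in none and too close to call in 10; this pair is one of those counted.

With a further pair of the class in view, the gap at ωB97M-V/def2-TZVP is usually found within 1.2 kcal/mol of the gap at B3LYP-D3(BJ)/def2-SVP; the barriers themselves move at least twice as far: 2.8 kcal/mol in the median against 0.5 kcal/mol; how true either level is lies outside these numbers.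

Here the gap moves by 1.3 kcal/mol and so lies beyond the 1.2 kcal/mol that eight of ten keep; the order of the two is too close to call at B3LYP-D3(BJ)/def2-SVP and called at ωB97M-V/def2-TZVP, with the ethoxy member the lower.

How often such an estimate holds was counted on some computed cases of the class; for further cases it may hold less often.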